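`C=CC[N:6]=[N+:4]=[N-:1].NC(=O)[CH:3]=[CH2:9]`

The bonds to be made are N6-C3 and N1-C9, and the drawn reaction shows where they go: `C=CC[N:6]=[N+:4]=[N-:1].NC(=O)[CH:3]=[CH2:9]>>C=CC[N:6]1[N:4]=[N:1][CH2:9][C@@H:3]1C(N)=O`. As drawn, from left to right, this step is a 1,3-dipolar cycloaddition of an azide to an alkene. On the left stand two separate molecules. One is allyl azide: N6 carries the allyl group through that group's methylene carbon and is double-bonded to N4, N4 is double-bonded to N1, and the drawing puts a formal plus charge on N4 and a formal minus charge on N1. The other is acrylamide: C3 and C9 are the two carbons of its double bond, C3 carries one hydrogen and the amide group, and C9 is a methylene end with two hydrogens. On the right stands one molecule, with a five-membered ring running N6, N4, N1, C9, C3 and back to N6. N6-C3 joins the allyl-bearing nitrogen to the amide-bearing carbon, and N1-C9 joins the bare end nitrogen to the methylene carbon. No bond is cut outright. N6-N4 drops to a single bond, and C3-C9 drops to a single bond. The double bond of the ring lies between N4 and N1, and the product is drawn with no formal charges. C3 is bonded to N6, C9, the amide group and one hydrogen, and the drawing gives it one defined configuration. Both levels are run on one set of geometries, from B3LYP-D3(BJ)/def2-SVP; the energies are electronic, in the gas phase; a reaction energy is the difference between the separate, relaxed molecules of the two sides. The reaction energy of this step is -22.9 kcal/mol at B3LYP/def2-SVP, -30.0 kcal/mol at B3LYP-D3(BJ)/def2-SVP; that is a shift of -7.1 kcal/mol. For this class (636 counted steps), the shift has its median at -7.5 kcal/mol; -9.2 kcal/mol to -6.0 kcal/mol holds eight of ten; among those counted, this step lies inside that span. Given a further step of the class, the class's rule gives that step's reaction energy at B3LYP-D3(BJ)/def2-SVP as the one at B3LYP/def2-SVP less 7.5 kcal/mol, usually to within 1.7 kcal/mol, that span's farthest reach from its median; what the margin covers is the shift's spread among the counted steps, not the error of either level. On this step: -22.9 kcal/mol less 7.5 kcal/mol gives -30.4 kcal/mol, against -30.0 kcal/mol at B3LYP-D3(BJ)/def2-SVP, 0.4 kcal/mol away, inside the margin.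

How often such an estimate holds was counted on some computed cases of the class; for further cases it may hold less often.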